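`Clc1ccc(/[CH:1]=[S+:8]/[O-:2])cc1.CS[C:4]#[CH:5]>>CS[C:4]1=[CH:5][O:2][S:8][C@H:1]1c1ccc(Cl)cc1`

`Clc1ccc(/[CH:1]=[S+:8]/[O-:2])cc1.N#CC[C:4]#[CH:5]>>N#CC[C:4]1=[CH:5][O:2][S:8][C@@H:1]1c1ccc(Cl)cc1`

As drawn, from left to right, either reaction is a 1,3-dipolar cycloaddition of a sulfine (a thiocarbonyl oxide) to an alkyne.

Same in both the methylthio member and the cyanomethyl member: the sulfine partner. Its carbon C1 carries one hydrogen and a phenyl ring with chlorine in the para position. C1 is double-bonded to S8, which has the formal plus charge, and S8 is bonded to O2, which has the formal minus charge. The other partner in each case is a terminal alkyne, with the triple bond C4-C5. C5 carries the hydrogen and C4 carries the substituent.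

The bond changes are also the same in both. Two bonds form: C1-C4 and O2-C5. Nothing is drawn as breaking. In the same step, C1-S8 drops to a single bond and C4-C5 drops to a double bond. The drawn products carry no formal charges.

The one thing changed is the group on C4. In the methylthio member, a sulfur bearing a methyl group is attached directly to C4. In the cyanomethyl member, a methylene is attached directly to C4, and that methylene bears the cyano group. Either way, the group sits right on an atom of the new C1-C4 bond.

Each product is a five-membered ring running C1, C4, C5, O2, S8 and back to C1, with sulfur and oxygen as neighbours. Its ring double bond is C4-C5. C5 still has its hydrogen, C4 still has its group, and C1 has its hydrogen and the chlorophenyl ring.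

The geometries come from B3LYP-D3(BJ)/def2-SVP for both kinds of energy, the harmonic frequencies from the same level; the level B3LYP-D3(BJ)/def2-SVP and the gas phase hold for every barrier here; the two barriers have one kind of zero: the separated molecules; at 1.0 kcal/mol or less a gap counts as too close to call; 298.15 K and 1 atm, ideal gas, are the conditions of the free energies; from two separated molecules a barrier in free energy also counts the free motion that is lost when the two move as one at the saddle point, which the electronic energy leaves out.

For the methylthio member the barrier in electronic energy is 6.8 kcal/mol, for the cyanomethyl member it is 7.3 kcal/mol: the two lie 0.5 kcal/mol apart, too close to call.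

The barriers in free energy are 20.9 kcal/mol for the methylthio member and 22.1 kcal/mol for the cyanomethyl member, a gap of 1.2 kcal/mol with the methylthio member as the lower.

Between electronic energy and free energy the two barriers move by +14.1 kcal/mol (the methylthio member) and +14.8 kcal/mol (the cyanomethyl member); the gap between the two, counted as the cyanomethyl member's barrier less the methylthio member's, changes from +0.5 kcal/mol to +1.2 kcal/mol, by 0.7 kcal/mol.

For the 562 pairs counted in this class, which 457 reactions make up, the median size of a barrier's move is 13.5 kcal/mol, that of a gap's move 0.4 kcal/mol; 0.7 kcal/mol or less holds for eight of ten gaps; among the 276 pairs with a called gap in electronic energy the order is the same in free energy for 221, the other way round for none and too close to call for 55; this pair is among those counted.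

For a further pair of this class, carry the gap over from electronic energy to free energy unchanged and allow 0.7 kcal/mol, which covers eight cases of ten; against a gap's 0.4 kcal/mol, a barrier's own median move is 13.5 kcal/mol: twice as much or more; what is counted is how the change of the kind of energy carries through a pair, not the error of the harmonic treatment.

This pair's own move of the gap, 0.7 kcal/mol, lies within the 0.7 kcal/mol of eight in ten; too close to call in electronic energy, the pair's order is called in free energy: the methylthio member has the lower barrier.

How often such an estimate holds was counted on some computed cases of the class; for further cases it may hold less often.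

Oxidised sulfur needs a larger basis than def2-SVP. On the same geometries the more reliable ωB97M-V/def2-TZVP gives electronic barriers of 16.8 kcal/mol for the methylthio member and 17.4 kcal/mol for the cyanomethyl member.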